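`c1cncc([C@@H:4]([CH:3]=[CH2:6])[O:9][C:5]#[N:2])c1`

A pyridine ring, a vinyl group and an oxygen that carries a cyano group all sit on one carbon, C4, in the reaction as drawn: `c1cncc([C@@H:4]([CH:3]=[CH2:6])[O:9][C:5]#[N:2])c1>>c1cncc(/[CH:4]=[CH:3]/[CH2:6][N:2]=[C:5]=[O:9])c1`. As drawn, from left to right, this step is a [3,3]-sigmatropic rearrangement of an allylic cyanate or thiocyanate to an isocyanate or isothiocyanate. C4 also holds one hydrogen, and it is the one stereocentre of the reactant. The pyridine ring is a six-membered ring with one nitrogen, joined to C4 through a ring carbon with one ring atom between it and that nitrogen. That nitrogen carries no label, and no bond of the ring changes in this step. The vinyl group starts at C3, which is bonded to C4 and holds one hydrogen, and it ends at C6, a methylene end with two hydrogens, double-bonded to C3. On the other side of C4, O9 links it to C5, and C5 is triply bonded to N2, the cyano nitrogen. The chain from C6 through C3, C4, O9 and C5 to N2 has two free ends, C6 and N2, and these are the atoms that join. N2-C6 forms and O9-C4 breaks. C5-O9 rises to a double bond, and N2-C5 drops to a double bond. C4-C3 rises to a double bond, and C3-C6 drops to a single bond. At the saddle point the reacting atoms C4, C3, C6, N2, C5 and O9 form a ring of six atoms. In the product, C6 is a methylene carbon bearing N2, C5 bears double bonds to both N2 and O9, and C4 is an alkene carbon bearing the pyridine ring and one hydrogen, with the new double bond drawn trans. Both barriers are electronic energies in the gas phase, counted from the reactant at its lowest located minimum, on geometries from B3LYP-D3(BJ)/def2-SVP. -2.3 kcal/mol: by so much this step's barrier moves from B3LYP-D3(BJ)/def2-SVP, 9.4 kcal/mol, to B3LYP-D3(BJ)/def2-TZVP, 7.1 kcal/mol. The class's own record, 165 steps computed alike: a median move of -2.1 kcal/mol, eight of ten from -2.6 kcal/mol to -0.8 kcal/mol: this step lies inside that span. What to allow for on a next step of this class computed alike: 1.3 kcal/mol around the barrier at B3LYP-D3(BJ)/def2-SVP with the class's median added, as in eight of ten or more of these steps. For this step too the sum came within the allowance: 7.3 kcal/mol, 0.2 kcal/mol from its barrier at B3LYP-D3(BJ)/def2-TZVP.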